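The bonds to be made and broken can be read from the drawing: `c1csc([C:8]#[N+:6][O-:9])c1.NC(=O)[CH:2]=[CH2:1]>>NC(=O)[C@H:2]1[C:8](c2cccs2)=[N:6][O:9][CH2:1]1`. C8-C2 forms and O9-C1 forms, and no bond comes apart. C2-C1 drops to a single bond, and C8-N6 drops to a double bond. In the product, C2, C8, N6, O9 and C1 stand in one ring of five atoms, with the amide group on C2 and the thiophene ring on C8.

The step drawn here, read from left to right, is a 1,3-dipolar cycloaddition of a nitrile oxide to an alkene.

What has to be known before anyone quotes a barrier for this step? How high does the path climb, counted from where, and does the figure stay put when the energies are taken at another level? A figure needs its terms stated: the level is ωB97M-V/def2-TZVP//B3LYP-D3(BJ)/def2-SVP in the gas phase, the energies are given in electronic energy and a barrier is counted from the separated molecules, unless something else is named. For the saddle point of this step, the calculation gives a barrier of 9.6 kcal/mol above the separated molecules, in electronic energy at ωB97M-V/def2-TZVP//B3LYP-D3(BJ)/def2-SVP in the gas phase.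

But where should a careful reader start counting? Two partners that meet can first sit in a complex, and that minimum stands at the reactant end of the path. The same saddle point also carries a barrier of 17.6 kcal/mol above the complex of the two partners, in electronic energy at ωB97M-V/def2-TZVP//B3LYP-D3(BJ)/def2-SVP in the gas phase. How far apart do the two zeros lie? The level of the geometries has its own answer to that question. Counted from the complex of the two partners the barrier in electronic energy at B3LYP-D3(BJ)/def2-SVP in the gas phase is 10.4 kcal/mol higher than counted from the separated molecules. The depth of the complex is no sharp number here: in a double-zeta basis close partners borrow each other's basis functions, and that lowers both the complex and the transition state by a few kcal/mol against the separated molecules.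

Now the level itself. With the geometries held fixed, what does each method give for the climb? Across the methods, the barrier in electronic energy above the separated molecules in the gas phase, always with the saddle point and the minima on both sides as optimised at B3LYP-D3(BJ)/def2-SVP, comes to 5.0 kcal/mol at B3LYP-D3(BJ)/def2-SVP, 10.4 kcal/mol at M06-2X/6-311+G(d,p), 8.0 kcal/mol at M06-2X/6-31G(d), 5.3 kcal/mol at PBE0-D3(BJ)/def2-SVP and 9.6 kcal/mol at ωB97M-V/def2-TZVP. How far does each alternative stand from the value at the level of the geometries? Take the closest neighbour in the drawing of the method names: from B3LYP-D3(BJ)/def2-SVP to PBE0-D3(BJ)/def2-SVP//B3LYP-D3(BJ)/def2-SVP the barrier, counted from the separated molecules, moves by 0.3 kcal/mol: the two values count as about the same; both barriers are in electronic energy in the gas phase. The next comparison needs its own sentence. From B3LYP-D3(BJ)/def2-SVP to M06-2X/6-31G(d)//B3LYP-D3(BJ)/def2-SVP the barrier, counted from the separated molecules, rises by 3.0 kcal/mol; both barriers are in electronic energy in the gas phase. One comparison remains, with the same functional in a wider basis. From B3LYP-D3(BJ)/def2-SVP to M06-2X/6-311+G(d,p)//B3LYP-D3(BJ)/def2-SVP the barrier, counted from the separated molecules, rises by 5.4 kcal/mol; both barriers are in electronic energy in the gas phase.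

A barrier leaves one thing open: where does the step lead, once the ring has closed?

The step shows a -43.1 kcal/mol reaction energy between the minima at the two ends of the path, in electronic energy at ωB97M-V/def2-TZVP//B3LYP-D3(BJ)/def2-SVP in the gas phase.

The same path carries a -34.2 kcal/mol reaction energy between the minima at the two ends of the path, in electronic energy at B3LYP-D3(BJ)/def2-SVP in the gas phase.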